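My page shows `C=[CH:9][NH:7]C.N/[N:6]=[CH:2]/N>>C=[CH:9][N:6](N)[CH:2](N)[NH:7]C`. The forecaster thought of a four-centre exchange at first sight. Partner A is `N/[CH:2]=[N:6]/N`, which bears C2 and N6, and partner B is `C=[CH:9][NH:7]C`, which bears N7 and C9.

I read the bonds off the drawing. N7 sits on C9 in partner B, and it also carries a methyl group. C9 is the inner carbon of a vinyl group. In partner A, C2 and N6 share a double bond, and each of them carries an amino group. On the right of the arrow, N7 sits on C2 and C9 sits on N6. So N7-C2 forms, C9-N6 forms and N7-C9 breaks. C2-N6 drops to a single bond. The carbon-carbon double bond of the vinyl group stands on both sides of the arrow. The reacting atoms N7, C9, N6 and C2 make a ring of four atoms.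

Now I follow the forecaster. The forecaster reasoned that a ring of four heavy atoms would make this thermal step electronically unfavourable. It reasoned that N7-C9 would be an ordinary, unactivated single bond, strengthened by conjugation with the vinyl group. It expected the lone pairs of three nitrogens to sit close together and repel. It judged that the amino groups on C2 and N6 would donate into partner A, and that C2 would then be a poor acceptor for N7. The barrier should carry all of these costs. It guessed a figure for that barrier above the complex.

The forecaster then turned to the shape of the transition state. It reasoned that the step would trade one carbon-nitrogen single bond for another, with two ends of nearly equal energy, but its tally was mistaken: N7-C9 and the C2-N6 π bond are traded for both N7-C2 and C9-N6. It assumed a single concerted motion. It concluded that the transition state should be central. It guessed a length for C9-N6 and a length for N7-C9.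

Now I take up the calculation. What follows is electronic energy at ωB97M-V/def2-TZVP on geometries from B3LYP-D3(BJ)/def2-SVP in the gas phase wherever nothing else is named, with each barrier counted from the complex of the two partners.

I commit to the height. The calculation has a 61.5 kcal/mol barrier in electronic energy above the separated molecules at B3LYP-D3(BJ)/def2-SVP in the gas phase. The figure I carry forward is a 64.8 kcal/mol barrier in electronic energy above the complex of the two partners at ωB97M-V/def2-TZVP//B3LYP-D3(BJ)/def2-SVP in the gas phase. The blind forecast of 52.0 kcal/mol for the barrier in electronic energy above the complex of the two partners at ωB97M-V/def2-TZVP//B3LYP-D3(BJ)/def2-SVP in the gas phase lies 12.8 kcal/mol under the calculated value.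

What does each molecule spend to reach its shape at the transition state? I note an electronic distortion energy of partner A of 62.5 kcal/mol at B3LYP-D3(BJ)/def2-SVP in the gas phase. Beside it stands an electronic distortion energy of partner B of 26.7 kcal/mol at B3LYP-D3(BJ)/def2-SVP in the gas phase. Against these stands an electronic interaction energy of -27.8 kcal/mol between the two distorted partners at the transition state at B3LYP-D3(BJ)/def2-SVP in the gas phase.

Do the frontier orbitals pick out a direction? For one molecule I note the HOMO of partner A at -5.2 eV at B3LYP-D3(BJ)/def2-SVP and the LUMO of partner A at 0.9 eV at B3LYP-D3(BJ)/def2-SVP. For the other I note the HOMO of partner B at -5.3 eV at B3LYP-D3(BJ)/def2-SVP and the LUMO of partner B at 1.1 eV at B3LYP-D3(BJ)/def2-SVP. The gap from the HOMO of partner A to the LUMO of partner B at B3LYP-D3(BJ)/def2-SVP, 6.3 eV, and the gap from the HOMO of partner B to the LUMO of partner A at B3LYP-D3(BJ)/def2-SVP, 6.3 eV, are about the same.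

Lengths come next, one bond at a time. I take C9-N6. The path ends with C9-N6 at 1.39 Å at the product end of the path. The transition state has C9-N6 at 1.92 Å at the transition state. The forecast of 1.95 Å for C9-N6 is 0.03 Å longer than the calculated value and counts as a hit.

I take N7-C9 now. The path begins with N7-C9 at 1.38 Å at the reactant end of the path. The transition state has N7-C9 at 1.52 Å at the transition state. The forecast of 2.05 Å for N7-C9 is 0.53 Å longer than the calculated value.

One bond remains. The path ends with N7-C2 at 1.44 Å at the product end of the path. The transition state has N7-C2 at 1.57 Å at the transition state. For the two new bonds side by side, C9-N6 at the transition state, 1.92 Å, is longer than N7-C2, 1.57 Å.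

I leave the lengths and look at the electrons. The charges are IAO charges and the bond orders are of Wiberg's kind, in the IAO basis, at B3LYP-D3(BJ)/def2-SVP. For the nitrogen of partner B, I set N7 with a charge of -0.32 e at the reactant end of the path beside N7 with a charge of -0.11 e at the transition state. For the nitrogen of partner A, I set N6 with a charge of -0.26 e at the reactant end of the path beside N6 with a charge of -0.37 e at the transition state. Across the pair, partner B has given up 0.17 e of charge at the transition state. On the receiving side, partner A has taken up 0.17 e of charge at the transition state.

Now the bond orders. The transition state has N7-C2 with a bond order of 0.78 at the transition state, C9-N6 with a bond order of 0.45 and N7-C9 with a bond order of 0.84. The old double bond appears as C2-N6 with a bond order of 1.08.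

How far has each bond come? N7-C2 has made 77% of its change in bond order. C9-N6 has made 38% of its change in bond order. N7-C9 has made 29% of its change in bond order. On average the three forming and breaking bonds stand at 48% of their change in bond order. The path runs in one stage. On where the transition state sits along that path, the blind forecast that the transition state would be central holds: the transition state is central.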